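Bonds to make and break in `CO[C:2]1=[CH:10][CH2:9][CH2:8][CH:13]=[C:5]1C.O=C1OC(=O)[CH:6]=[CH:7]1>>CO[c:2]1[cH:10][cH:9][cH:8][cH:13][c:5]1C.O=C1OC(=O)[CH2:6][CH2:7]1`: H9-C7 and H8-C6 form, H9-C9 and C8-H8 break. So H9 leaves C9 and ends up on C7, and H8 leaves C8 and ends up on C6. C7-C6 drops to a single bond. C9-C8 gains double-bond character, as do C9-C10 and C8-C13. The six-membered ring of `COC1=CCCC=C1C` becomes the benzene ring of `COc1ccccc1C`, and `O=C1C=CC(=O)O1` becomes `O=C1CCC(=O)O1`.

As drawn, from left to right, this step is a transfer of two hydrogens from a dihydroarene to an alkene, drawn as one step.

How high is the saddle point of this step? And when I write down "the barrier", which kind of energy do I mean, and counted from where? Note to self: every number below belongs to the same saddle point, and only the bookkeeping moves.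

For a baseline, the level is ωB97M-V/def2-TZVP//B3LYP-D3(BJ)/def2-SVP in the gas phase, the energies are given in electronic energy and a barrier is counted from the separated molecules, unless something else is named. In the bare electronic energy the calculation finds a barrier of 26.5 kcal/mol at ωB97M-V/def2-TZVP//B3LYP-D3(BJ)/def2-SVP in the gas phase, in electronic energy, above the separated molecules.

Now up the ladder of energy kinds, one rung at a time. The first rung is a barrier of 23.6 kcal/mol at ωB97M-V/def2-TZVP//B3LYP-D3(BJ)/def2-SVP in the gas phase, in electronic energy with zero-point energy, above the separated molecules. Next comes a barrier of 23.3 kcal/mol at ωB97M-V/def2-TZVP//B3LYP-D3(BJ)/def2-SVP in the gas phase, in enthalpy, above the separated molecules. The rung after that is a barrier of 35.9 kcal/mol at ωB97M-V/def2-TZVP//B3LYP-D3(BJ)/def2-SVP in the gas phase, in free energy (harmonic, 1 atm), above the separated molecules. Switching the standard state gives a barrier of 34.0 kcal/mol at ωB97M-V/def2-TZVP//B3LYP-D3(BJ)/def2-SVP in the gas phase, in free energy (harmonic, 1 M), above the separated molecules.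

The low modes still need care. The treatment after Grimme gives each vibration an entropy between that of a harmonic oscillator and that of a free rotor, nearer the rotor the softer the vibration, and it leaves zero-point energy and enthalpy harmonic. With this treatment the saddle point carries a barrier of 37.0 kcal/mol at ωB97M-V/def2-TZVP//B3LYP-D3(BJ)/def2-SVP in the gas phase, in free energy (low modes after Grimme, 1 atm), above the separated molecules. Switching the standard state once again gives a barrier of 35.1 kcal/mol at ωB97M-V/def2-TZVP//B3LYP-D3(BJ)/def2-SVP in the gas phase, in free energy (low modes after Grimme, 1 M), above the separated molecules.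

Where does the count begin? Two partners offer two zeros, the separated molecules and the complex that they form. On the second zero the calculation gives a barrier of 34.6 kcal/mol at ωB97M-V/def2-TZVP//B3LYP-D3(BJ)/def2-SVP in the gas phase, in electronic energy, above the complex of the two partners. The same zero also carries a barrier of 31.6 kcal/mol at ωB97M-V/def2-TZVP//B3LYP-D3(BJ)/def2-SVP in the gas phase, in free energy (low modes after Grimme, 1 M), above the complex of the two partners.

How far apart do the two zeros lie? Counted from the complex of the two partners the barrier in electronic energy at B3LYP-D3(BJ)/def2-SVP in the gas phase is 11.3 kcal/mol higher than counted from the separated molecules. The depth of the complex is no sharp number here: in a double-zeta basis close partners borrow each other's basis functions, and that lowers both the complex and the transition state by a few kcal/mol against the separated molecules.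

Last question: where does the step lead? The path ends with a reaction energy of -38.9 kcal/mol at ωB97M-V/def2-TZVP//B3LYP-D3(BJ)/def2-SVP in the gas phase, in electronic energy, between the minima at the two ends of the path. It also carries a reaction energy of -39.5 kcal/mol at B3LYP-D3(BJ)/def2-SVP in the gas phase, in electronic energy, between the minima at the two ends of the path.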